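`C1CC([CH2:5]/[CH:4]=[CH:6]\[CH:8]=[CH:2]/[CH:3]=[CH2:7])C1>>C1CC(/[CH:5]=[CH:4]/[CH:6]=[CH:8]\[CH:2]=[CH:3]/[CH3:7])C1`

`OC[CH2:5]/[CH:4]=[CH:6]\[CH:8]=[CH:2]/[CH:3]=[CH2:7]>>OC/[CH:5]=[CH:4]/[CH:6]=[CH:8]\[CH:2]=[CH:3]/[CH3:7]`

Taken from left to right as drawn, the one reaction is a [1,7]-sigmatropic hydrogen shift and so is the other.

The single change between the two structures is the group on C5: the cyclobutyl member carries a cyclobutyl ring there, joined through one ring carbon, and the hydroxymethyl member carries a hydroxymethyl group, joined through its carbon. The left-hand side of each reaction is an open chain of seven carbons, in the sequence C5, C4, C6, C8, C2, C3, C7. On this side C5 is a saturated carbon bearing H5, and C7 is a terminal methylene carbon. The right-hand side of each reaction has a new bond, H5-C7, which makes C7 a terminal methyl carbon, and the H5-C5 bond is gone. C5-C4, C6-C8 and C2-C3 each rise to a double bond. C4-C6, C8-C2 and C3-C7 each drop to a single bond. On both sides of both reactions the changed group stands directly on C5, an atom whose bonds change: on the left-hand side C5 is the carbon holding H5, and on the right-hand side it is one end of the C5-C4 double bond. C7 lies at the other end of the chain from the group. The hydroxyl oxygen is bonded to the group's carbon, next to C5.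

The reaction energies compared are electronic ones, for the gas phase; reaction energies are ranked with their signs, the more negative being the lower, and not ranked at 1.0 kcal/mol or less apart; for both members the reaction energy is taken between the reactant and the product, each at its lowest located minimum, right-hand side less left-hand side; the same structures, those optimised at B3LYP-D3(BJ)/def2-SVP, are used at both levels. For the reaction energy at B3LYP-D3(BJ)/def2-SVP the calculation returns -3.4 kcal/mol for the cyclobutyl member and -1.5 kcal/mol for the hydroxymethyl member; the two differ by 1.9 kcal/mol, with the cyclobutyl member the lower. The cyclobutyl member has a reaction energy of -2.7 kcal/mol at ωB97M-V/def2-TZVP, the hydroxymethyl member one of -0.7 kcal/mol; the two differ by 2.0 kcal/mol, with the cyclobutyl member the lower. Subtracting the cyclobutyl member's reaction energy from the hydroxymethyl member's gives the energy of a formal exchange: the hydroxymethyl member's reaction forwards, the cyclobutyl member's backwards. Between B3LYP-D3(BJ)/def2-SVP and ωB97M-V/def2-TZVP the shifts in reaction energy are +0.7 kcal/mol for the cyclobutyl member, +0.8 kcal/mol for the hydroxymethyl member; the difference between the two changes by 0.1 kcal/mol, from +1.9 kcal/mol to +2.0 kcal/mol. From 66 reactions of this class 164 pairs were formed and counted: 1.2 kcal/mol is the median size of a difference's change, 0.7 kcal/mol that of a reaction energy's shift; in eight pairs out of ten the change is 2.3 kcal/mol or less; a lower member is named at B3LYP-D3(BJ)/def2-SVP in 96 pairs; at ωB97M-V/def2-TZVP that member stays lower in 80, gives way in none, and the call is too close in 16; that count includes this pair. In the case of one more pair from this class, the difference at B3LYP-D3(BJ)/def2-SVP serves as the estimate at ωB97M-V/def2-TZVP, to within 2.3 kcal/mol eight times out of ten; the ranking is kept in 80 of 96 ranked pairs; for a single reaction energy the median shift, 0.7 kcal/mol, is not above the 1.2 kcal/mol by which a difference changes; what is measured is the change of level, not the error of either level. For this pair the rule is off by 0.1 kcal/mol, a miss within the 2.3 kcal/mol that covers eight pairs in ten; the ranking is the same both times: the cyclobutyl member lies lower at B3LYP-D3(BJ)/def2-SVP and at ωB97M-V/def2-TZVP.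

How often such an estimate holds was counted on some computed cases of the class; for further cases it may hold less often.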